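Looking at `C=[C:7](/[C:1](C)=[N:6]/N)[CH:2](C)O>>C=[C:7]=[C:1](C)[N:6](N)[CH:2](C)O`, the forecaster thought at once of a saturated carbon handed from one terminus of a three-atom unit to the other. Let us put the drawn structures on the board ourselves. In the reactant `C=[C:7](/[C:1](C)=[N:6]/N)[CH:2](C)O`, C2 carries a methyl group and a hydroxyl group and is bonded to C7; C7 is joined to C1, and C1 is doubly bonded to N6, which bears an amino group. In the product `C=[C:7]=[C:1](C)[N:6](N)[CH:2](C)O`, C2 sits on N6. So C2-N6 forms and C2-C7 breaks. C1-C7 rises to a double bond, and C1-N6 drops to a single bond. The four reacting atoms C2, C7, C1 and N6 form a ring of four at the transition state.

The forecaster reasoned that a migration of this kind would be among the hardest thermal rearrangements. It reasoned that a saturated carbon has to bridge two atoms held apart by a third, and that it could offer no useful empty orbital while doing so. The forecaster pictured C2 with long, weak partial bonds to both C7 and N6. It thought that the hydroxyl and methyl groups on C2 would steady some positive character there, and that the amino group on N6 should help the receiving nitrogen. The forecaster judged that neither would remove the geometric penalty. The forecaster argued that giving up a conjugated double bond for an allene should cost energy, and that this cost would push the transition state toward the product side. On the old bond it expected a marked stretch, and the new bond was expected to be fairly advanced.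

Now we turn to the geometry that the calculation gives. At the saddle point we find 2.29 Å for C2-N6 and 2.48 Å for C2-C7 at the transition state. Before we ask how much bonding is left there, a word on terms: by bond order is meant the Wiberg bond order in the IAO basis, by charge the IAO charge, at B3LYP-D3(BJ)/def2-SVP on the data set's geometries. The calculation gives a C2-N6 bond order of 0.30 at the transition state and a C2-C7 bond order of 0.34. For the two bonds of the backbone it gives a C1-C7 bond order of 1.40 and a C1-N6 bond order of 1.45. On how much of its change each of the two sigma bonds has made: C2-N6 stands at 31% of its change in bond order, and C2-C7 stands at 66% of its change in bond order. The migrating carbon and its two partners carry, by the calculation, 0.13 e on C2, -0.15 e on C7 and -0.18 e on N6.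

How high does this four-membered arrangement stand? On the convention for the energies: barriers are counted from the reactant as the data set optimised it on its own; unless something else is named they are given in electronic energy, in the gas phase, at B3LYP-D3/TZVP. The RGD1 data set gives the energies, at B3LYP-D3/TZVP; ours, on the set's geometries, are the bond orders and charges, at B3LYP-D3(BJ)/def2-SVP; the set assigned the saddle point to this reaction with a trained classifier, and it reports no path followed from it at a DFT level. The calculation gives a barrier of 87.8 kcal/mol in electronic energy at B3LYP-D3/TZVP in the gas phase (above the reactant as the data set optimised it on its own). Between the two sides it gives a 26.1 kcal/mol reaction energy in electronic energy at B3LYP-D3/TZVP in the gas phase (between the molecules of the two sides, each as the data set optimised it on its own). For the way back we have a reverse barrier in electronic energy at B3LYP-D3/TZVP in the gas phase (above the product as the data set optimised it on its own) that comes to 61.7 kcal/mol.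

We can now go down the board item by item. On the forming bond: the blind forecast of 1.95 Å for C2-N6 at the transition state was 0.34 Å too short. On the breaking bond: the forecast of 2.25 Å for C2-C7 was 0.23 Å too short. On the position of the transition state: the blind forecast that the transition state would be late does not hold: this is a central transition state. On the barrier: the blind forecast of 45.0 kcal/mol for the barrier in electronic energy at B3LYP-D3/TZVP in the gas phase (above the reactant as the data set optimised it on its own) was 42.8 kcal/mol too low.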